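Start with the drawing, as you would at the board: `Clc1cccc([N:9]=[N+:8]=[N-:2])c1.c1cc([C:3]#[CH:6])co1>>Clc1cccc(-[n:9]2[n:8][n:2][c:3](-c3ccoc3)[cH:6]2)c1`. What sits on the reacting atoms? N9 of the azide carries a benzene ring with a chlorine meta to it. N2 at the open end of the azide carries no group. C3 of the alkyne carries a furan ring, and C6 carries a hydrogen. As drawn, from left to right, this step is a 1,3-dipolar cycloaddition of an azide to an alkyne. Which bonds must form? Two of them, N9-C6 and N2-C3. The product you see on the right has a five-membered ring of three nitrogens and two carbons.

What would you have guessed from this alone? The forecaster expected this uncatalysed step between neutral partners to be slow at room temperature. It expected conjugation of the alkyne with the furan ring and the meta chlorine to lower a generic barrier. The forecaster also expected the new triazole ring and the loss of the azide's cumulene character to release energy. It reasoned that lost conjugation between the alkyne and the furan ring should temper that release.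

So how high is the climb? Here the level is ωB97M-V/def2-TZVP//B3LYP-D3(BJ)/def2-SVP in the gas phase, energies are told in electronic energy and a barrier is measured from the separated molecules, save where something else is named. The calculation gives a 20.0 kcal/mol barrier above the separated molecules, in electronic energy at ωB97M-V/def2-TZVP//B3LYP-D3(BJ)/def2-SVP in the gas phase. The blind forecast of 24.0 kcal/mol for the barrier in electronic energy above the separated molecules at ωB97M-V/def2-TZVP//B3LYP-D3(BJ)/def2-SVP in the gas phase turned out 4.0 kcal/mol too high.

Now keep that saddle point and change the kind of energy. Take in zero-point energy and you get a 20.5 kcal/mol barrier above the separated molecules, in electronic energy with zero-point energy at ωB97M-V/def2-TZVP//B3LYP-D3(BJ)/def2-SVP in the gas phase. Enthalpy brings a 20.3 kcal/mol barrier above the separated molecules, in enthalpy at ωB97M-V/def2-TZVP//B3LYP-D3(BJ)/def2-SVP in the gas phase. Next comes free energy, where you find a 32.5 kcal/mol barrier above the separated molecules, in free energy (harmonic, 1 atm) at ωB97M-V/def2-TZVP//B3LYP-D3(BJ)/def2-SVP in the gas phase. Treat the low modes differently and you have a 34.1 kcal/mol barrier above the separated molecules, in free energy (low modes after Grimme, 1 atm) at ωB97M-V/def2-TZVP//B3LYP-D3(BJ)/def2-SVP in the gas phase. What is a standard state, you ask? It is the fixed reference pressure or concentration at which every species enters a free energy. Switch it, and the harmonic treatment yields a 30.6 kcal/mol barrier above the separated molecules, in free energy (harmonic, 1 M) at ωB97M-V/def2-TZVP//B3LYP-D3(BJ)/def2-SVP in the gas phase. The low-mode treatment then yields a 32.2 kcal/mol barrier above the separated molecules, in free energy (low modes after Grimme, 1 M) at ωB97M-V/def2-TZVP//B3LYP-D3(BJ)/def2-SVP in the gas phase.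

What happens if you keep the geometries and change the method? The barrier in electronic energy above the separated molecules in the gas phase, always with the saddle point and the minima on both sides as optimised at B3LYP-D3(BJ)/def2-SVP, comes to 14.1 kcal/mol at B3LYP-D3(BJ)/def2-SVP, 18.3 kcal/mol at B3LYP/6-31G(d), 14.2 kcal/mol at PBE0-D3(BJ)/def2-SVP, 20.0 kcal/mol at ωB97X-D/6-311+G(d,p) and 20.0 kcal/mol at ωB97M-V/def2-TZVP. Now set each beside the level that made the geometries. From B3LYP-D3(BJ)/def2-SVP to B3LYP/6-31G(d)//B3LYP-D3(BJ)/def2-SVP the barrier, counted from the separated molecules, rises by 4.2 kcal/mol; both barriers are in electronic energy in the gas phase. Next, from B3LYP-D3(BJ)/def2-SVP to PBE0-D3(BJ)/def2-SVP//B3LYP-D3(BJ)/def2-SVP the barrier, counted from the separated molecules, moves by 0.1 kcal/mol: the two values count as about the same; both barriers are in electronic energy in the gas phase. Finally, from B3LYP-D3(BJ)/def2-SVP to ωB97X-D/6-311+G(d,p)//B3LYP-D3(BJ)/def2-SVP the barrier, counted from the separated molecules, rises by 5.9 kcal/mol; both barriers are in electronic energy in the gas phase.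

Where does the step lead? The path has a reaction energy of -65.2 kcal/mol between the minima at the two ends of the path, in electronic energy at B3LYP-D3(BJ)/def2-SVP in the gas phase. It also has a reaction energy of -67.5 kcal/mol between the minima at the two ends of the path, in electronic energy at ωB97M-V/def2-TZVP//B3LYP-D3(BJ)/def2-SVP in the gas phase. The step shows a reaction energy of -71.6 kcal/mol between the separate, relaxed molecules of the two sides, in electronic energy at ωB97M-V/def2-TZVP//B3LYP-D3(BJ)/def2-SVP in the gas phase. The blind forecast of -52.0 kcal/mol for the reaction energy in electronic energy between the separate, relaxed molecules of the two sides at ωB97M-V/def2-TZVP//B3LYP-D3(BJ)/def2-SVP in the gas phase turned out 19.6 kcal/mol too high.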